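Which bonds have to be made and broken, named by their atom labels, to carry the open chain into the fused rings of `CO/[CH:6]=[CH:1]/[CH:7]=[CH:5]/COC/[CH:8]=[CH:3]/C(F)(F)F>>CO[C@H:6]1[CH:1]=[CH:7][C@H:5]2COC[C@@H:8]2[C@H:3]1C(F)(F)F`?

The step drawn here, read from left to right, is an intramolecular Diels-Alder reaction.

Two bonds have to be made: C6-C3 forms and C5-C8 forms. No bond between two atoms is lost outright; the other bonds that change are drawn double on one side and single on the other. C6-C1 drops to a single bond, C7-C5 drops to a single bond, and C3-C8 drops to a single bond. C1-C7 rises to a double bond, the one double bond of the product.

The reactant is a single open chain with three carbon-carbon double bonds. The stretch from C6 through C1 and C7 to C5 is the diene, and C8 and C3 carry the third double bond. An ether link of methylene, oxygen and methylene runs from C5 to C8. The product is again a single molecule, now with two rings: a six-membered carbon ring fused to a five-membered ring that holds the oxygen atom. C6 carries a methoxy group and C3 carries a trifluoromethyl group. All four of C6, C3, C5 and C8 are alkene carbons in the reactant and stereocentres in the product as drawn.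

Each reaction energy is the difference between the reactant and the product, each at its lowest located minimum: what the product side has, less what the reactant side has; throughout this class one molecule becomes another; everything here is at B3LYP-D3(BJ)/def2-SVP in the gas phase, the geometries and harmonic frequencies too. This step's reaction energy is -26.4 kcal/mol in electronic energy and -22.9 kcal/mol with zero-point energy: a correction of +3.5 kcal/mol. Every vibration keeps some energy even at absolute zero, its zero-point energy; no molecule is gained or lost here, so the correction reflects stiffer or softer vibrations, not more or fewer of them. Taking every class together, over 14,077 computed steps in which one molecule becomes another, none larger than 26 non-hydrogen atoms, the corrections have their median at 0.0 kcal/mol; -0.9 kcal/mol to +1.8 kcal/mol holds four in five; for any such step of a class not counted here the electronic reaction energy stands as the estimate; margin 1.8 kcal/mol. For the 360 steps counted in this class alone the correction has a median of +4.1 kcal/mol and spans +3.6 kcal/mol to +4.6 kcal/mol in four cases of five; the step told here stands under that range. The reaction energy with zero-point energy of a further step of this class is estimated by its electronic reaction energy plus 4.1 kcal/mol, the margin being 0.5 kcal/mol, as far as that range reaches from the median; what the margin covers is the correction's spread, not the error of a reaction energy. Here the rule by the count of molecules leaves -26.4 kcal/mol as it stands, and the calculation gives -22.9 kcal/mol: a gap of 3.5 kcal/mol, outside that rule's margin of 1.8 kcal/mol. The class's rule on this step: -26.4 kcal/mol plus 4.1 kcal/mol gives -22.3 kcal/mol, 0.6 kcal/mol from the computed -22.9 kcal/mol, outside the class's margin of 0.5 kcal/mol; on this step the class's rule is the closer of the two.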